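`CS[C:9]([O:8][C@@H:5](C(F)(F)F)[CH2:1]C)=[S:3]`

Bonds to make and break: H1-S3 has to form, while H1-C1 and C5-O8 have to break, in `CS[C:9]([O:8][C@@H:5](C(F)(F)F)[CH2:1]C)=[S:3]>>C/[CH:1]=[CH:5]\C(F)(F)F.CS[C:9](=[O:8])[SH:3]`. As drawn, from left to right, this step is a Chugaev elimination. The starting molecule, `C[CH2:1][C@@H:5]([O:8][C:9](=[S:3])SC)C(F)(F)F`, is a xanthate ester, and O8 links its C9 to the carbon chain at C5. C9 carries three atoms: O8, the thione sulfur S3, which is joined to it by a double bond and bears no hydrogen, and the sulfur of a methylthio group, which stays untouched through the step. C5 is a stereocentre as drawn, bearing one hydrogen, a trifluoromethyl group, O8 and C1. C1 is the neighbouring methylene carbon, bearing H1, a second hydrogen and a methyl group. Walking along the connectivity from S3 gives C9, O8, C5, C1 and then H1, and H1 is the atom that passes from C1 to S3. At the saddle point these reacting atoms form a ring of six atoms. No formal charge appears on either side of the reaction. Three further bonds change their order as drawn: C1-C5 rises to a double bond, O8-C9 rises to a double bond, and C9-S3 drops to a single bond. One product is the alkene `C/[CH:1]=[CH:5]\C(F)(F)F`, drawn cis, with the methyl group on C1, the trifluoromethyl group on C5 and one hydrogen on each of these carbons. The other is `CS[C:9](=[O:8])[SH:3]`, with a new carbonyl group at C9 and the former H1 now on S3.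

Counted from the reactant at its lowest located minimum: electronic energies, gas phase, geometries from B3LYP-D3(BJ)/def2-SVP throughout. At B3LYP-D3(BJ)/def2-SVP this step's barrier is 40.4 kcal/mol, at B3LYP-D3(BJ)/def2-TZVP 40.3 kcal/mol: a move by -0.1 kcal/mol. Its class, 94 steps computed alike, has a median of -1.6 kcal/mol for that change, with eight of ten from -2.3 kcal/mol to -1.0 kcal/mol: this step lies over the upper end of that span. The barrier at B3LYP-D3(BJ)/def2-SVP with the class's median added came within 0.7 kcal/mol of the barrier at B3LYP-D3(BJ)/def2-TZVP in eight of ten or more of these steps: allow for as much on a next step of the class. For this step the sum did not come within the allowance: 38.8 kcal/mol, 1.5 kcal/mol from its barrier at B3LYP-D3(BJ)/def2-TZVP; without the median added the miss is 0.1 kcal/mol; this step is itself among the 94 steps counted. With the geometries unchanged, a better level, ωB97M-V/def2-TZVP, gives this step a barrier of 47.7 kcal/mol.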